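`O=C(c1cccc([C:1]#[N+:8][S-:4])c1)C(F)(F)F.Cl[C:6]#[CH:7]`

Bonds to make: C1-C7 forms and S4-C6 forms, both in the same step, and these two new bonds tie the two molecules into one ring. C1-N8 and C7-C6 are the two triple bonds of the starting structures, and both end up as bonds inside that ring.

Now the starting structures, atom by atom. The aryl molecule is `O=C(c1cccc([C:1]#[N+:8][S-:4])c1)C(F)(F)F`. Its reacting part is a chain of three atoms: C1, N8, S4. C1 is triply bonded to N8, N8 carries the formal plus charge, and the terminal S4 carries the formal minus charge. C1 is attached directly to a benzene ring. That ring also bears a trifluoroacetyl group, a ketone carbonyl with a trifluoromethyl group on it, meta to C1.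

The other molecule is chloroacetylene, `Cl[C:6]#[CH:7]`. Its two carbons are C6, which bears the chlorine, and C7, the terminal carbon, which bears the hydrogen. So the pairing as drawn is C1 with the hydrogen-bearing carbon and S4 with the chlorine-bearing carbon.

The product is `O=C(c1cccc(-[c:1]2[n:8][s:4][c:6](Cl)[cH:7]2)c1)C(F)(F)F`. The new ring is a five-membered isothiazole. Going around it: C1, N8, S4, C6, C7, and back to C1. The nitrogen and the sulfur stay directly joined to each other. C1 keeps the benzene ring as its substituent and now has N8 and C7 as ring neighbours. The trifluoroacetyl group is unchanged, still meta to C1 on the benzene ring. The chlorine stays on C6, now next to S4, and the hydrogen stays on C7, which lies between C6 and C1.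

A card of this reaction's class is counted over 41 reactions that we have computed ourselves, each with a path that joins its two ends; each is, as drawn, a 1,3-dipolar cycloaddition of a nitrile sulfide to an alkyne; all of them are computed here along the path that bonds the substituted carbon of the alkyne to the sulfur end of the dipole, and pair a nitrile sulfide with a terminal alkyne; this reaction, of which the same holds, is not among them. Energies are electronic energies at ωB97M-V/def2-TZVP//B3LYP-D3(BJ)/def2-SVP in the gas phase; a barrier counts from the separated molecules. The card's barriers have a median of 8.4 kcal/mol, which is the card's estimate for this reaction; eight of ten lie between 5.6 kcal/mol and 11.5 kcal/mol. Tried on its own members, each left out in turn, the median of the others misses the calculated barrier by 1.9 kcal/mol on the mean; 44% of these estimates lie within two kcal/mol. Computed for this reaction itself, the barrier is 11.9 kcal/mol. Against the card's middle eight tenths this barrier lies over the span's upper end. The estimate came out 3.5 kcal/mol too low, a miss larger than the card's mean error of 1.9 kcal/mol. At the saddle point, C1-C7 measures 2.16 Å to 2.36 Å in eight of ten of the card's reactions; the estimate, their median, is 2.24 Å, the calculated length 2.32 Å, 0.08 Å apart; S4-C6 measures 2.71 Å to 3.32 Å in eight of ten of the card's reactions; the estimate, their median, is 2.85 Å, the calculated length 2.80 Å, 0.05 Å apart. Which of the two forming bonds is the longer, the estimate has right: S4-C6. By how far its bonds have changed, this is an early transition state.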